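In `C[N:2]=[C:5]=Nc1ccco1.[O:1]=[CH:8][OH:7]>>C[NH:2]/[C:5](=N/c1ccco1)[O:1][CH:8]=[O:7]`, the bonds to be made are N2-H7 and C5-O1, and the bond to be broken is O7-H7. As drawn, from left to right, this step is an addition of a carboxylic acid to a carbodiimide over a ring of six, giving the O-acylisourea. On the left stands the carbodiimide `C[N:2]=[C:5]=Nc1ccco1`, whose carbon C5 is doubly bonded to two nitrogens: N2, which carries a methyl group, and an unlabelled nitrogen, which carries a furan ring through the ring carbon next to the ring oxygen. Its partner is formic acid, `[O:1]=[CH:8][OH:7]`, in which C8 bears one hydrogen, the carbonyl oxygen O1 and the hydroxyl oxygen O7, and O7 bears H7. Neither N2 nor C5 bears a hydrogen on this side. On the right stands the one product, `C[NH:2]/[C:5](=N/c1ccco1)[O:1][CH:8]=[O:7]`, in which O1 bridges C5 and C8. H7 passes from O7 to N2, and N2 there bears the methyl group, the former H7 and C5. In the product, C5 has three neighbours: N2, O1 and the nitrogen bearing the furan ring, to which it is doubly bonded. N2-C5 drops to a single bond, O1-C8 drops to a single bond, and C8-O7 rises to a double bond. The comparison is of electronic energies in the gas phase; one set of geometries, optimised at B3LYP-D3(BJ)/def2-SVP, serves both levels; by reaction energy is meant the difference between the separate, relaxed molecules of the two sides. For this step the calculation gives a reaction energy of -16.7 kcal/mol at B3LYP/def2-SVP and of -21.3 kcal/mol at B3LYP-D3(BJ)/def2-SVP; the shift is -4.6 kcal/mol. In this class, with 71 steps counted, the median shift is -5.4 kcal/mol and eight of ten fall between -6.2 kcal/mol and -4.8 kcal/mol; this step, not one of those counted, lies over that span. For a further step in this class, the class's rule gives that step's reaction energy at B3LYP-D3(BJ)/def2-SVP as the one at B3LYP/def2-SVP less 5.4 kcal/mol, with a margin of 0.8 kcal/mol, that span's farthest reach from its median; the margin is on the shift between the two levels alone, not on how accurate either level is. Applied to this step, the rule turns -16.7 kcal/mol into -22.1 kcal/mol (less 5.4 kcal/mol); the calculation at B3LYP-D3(BJ)/def2-SVP has -21.3 kcal/mol, 0.8 kcal/mol away, inside the margin; without the median shift the two values lie 4.6 kcal/mol apart; a step beyond the span's end nearer the median can still lie inside the margin, which is the span's longer side.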